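`CC/[CH:3]=[N+:5](/C)[O-:2].CNC(=O)[CH:1]=[CH2:7]>>CC[C@H:3]1[N:5](C)[O:2][C@@H:1](C(=O)NC)[CH2:7]1`

`CC/[CH:3]=[N+:5](/C)[O-:2].COC(=O)[CH:1]=[CH2:7]>>CC[C@@H:3]1[N:5](C)[O:2][C@H:1](C(=O)OC)[CH2:7]1`

Each of the two reactions drawn here, read from left to right, is a 1,3-dipolar cycloaddition of a nitrone to an alkene.

A single group separates the two reactions: the methylcarbamoyl member carries a methylcarbamoyl group on C1 of the alkene, and the methoxycarbonyl member carries a methoxycarbonyl group at that position. Each group is bonded to C1 through its carbonyl carbon. Beside its oxygen, that carbon holds a nitrogen bearing a hydrogen and a methyl group in the methylcarbamoyl member, and a methoxy oxygen in the methoxycarbonyl member. The nitrone is the same molecule in both reactions. Its C3 bears an ethyl group and a hydrogen and is double-bonded to N5, which also bears a methyl group and O2; N5 has a formal positive charge and O2 a formal negative charge. In each alkene, C1 is double-bonded to C7, a methylene end. In both members, two bonds form, C3-C7 and O2-C1, and no bond breaks. C3-N5 drops to a single bond, and C7-C1 drops to a single bond. The changed group sits directly on C1, an atom that gains a bond to O2. Each product is an isoxazolidine, a saturated ring of five atoms, with the ethyl group on C3, the methyl group on N5 and the member's own group on C1.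

The geometries come from the gas phase for both media; electronic energy and the level B3LYP-D3(BJ)/def2-SVP apply to every barrier here; a barrier means, for both members, the height above the separated molecules; which barrier is the lower is said only for gaps over 1.0 kcal/mol.

In the gas phase, the methylcarbamoyl member has a barrier of 2.8 kcal/mol and the methoxycarbonyl member one of 3.2 kcal/mol; the gap, 0.4 kcal/mol, is too close to call.

In a conductor-like polarizable continuum model of acetonitrile one finds a barrier of 6.8 kcal/mol for the methylcarbamoyl member and of 5.4 kcal/mol for the methoxycarbonyl member: the two lie 1.4 kcal/mol apart, and the methoxycarbonyl member has the lower barrier.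

From the gas phase to the conductor-like model of acetonitrile the methylcarbamoyl member's barrier moves by +4.0 kcal/mol and the methoxycarbonyl member's by +2.2 kcal/mol; the methoxycarbonyl member's barrier less the methylcarbamoyl member's makes a gap of +0.4 kcal/mol before the change and of -1.4 kcal/mol after, a move of 1.8 kcal/mol.

Over 348 counted pairs, made of 443 reactions of this class, a barrier's move has a median size of 3.1 kcal/mol, a gap's move one of 0.5 kcal/mol, and eight of ten gaps move by no more than 1.0 kcal/mol; of the 252 pairs with a called gap in the gas phase the order is the same in the conductor-like model of acetonitrile for 222, the other way round for 2 and too close to call for 28; the class's count takes in this pair too.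

With a further pair of the class in view, what the gap is in the gas phase serves as the estimate in the conductor-like model of acetonitrile, and eight of ten stay within 1.0 kcal/mol of that; against a gap's 0.5 kcal/mol, a barrier's own median move is 3.1 kcal/mol: twice as much or more; the 1.0 kcal/mol comes from the spread of the gaps' moves and says nothing of the error of the continuum model.

Worked on this pair: a move of 1.8 kcal/mol, beyond the allowance of 1.0 kcal/mol; and an order that cannot be called in the gas phase is called in the conductor-like model of acetonitrile: the lower barrier is the methoxycarbonyl member's.

How often such an estimate holds was counted on some computed cases of the class; for further cases it may hold less often.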